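`[H]/[N:6]=[CH:1]\C.C[C:9](C)(C)[O:5]N`

Look at the bonds to be made and broken at C9, O5, C1 and N6 in this reaction: `[H]/[N:6]=[CH:1]\C.C[C:9](C)(C)[O:5]N>>C[CH:1]([NH:6][C:9](C)(C)C)[O:5]N`. A carbon-nitrogen bond forms, a carbon-oxygen bond forms, a carbon-oxygen bond breaks and a carbon-nitrogen double bond becomes a single bond: this step and the other members of its class, steps that start from two molecules, taken from a public data set and computed anew, share this pattern of bonds. In the steps of one class the same bonds change and the same ones share an atom; the members have at most 10 non-hydrogen atoms. What are you looking at? On the left stands an imine of two carbons: C1 carries a methyl group and one hydrogen and is double-bonded to N6, and N6 carries one hydrogen. Its partner is a hydroxylamine: O5 bears an amino group on one side and C9 on the other, and C9 is the carbon of a tert-butyl group that carries the three methyl groups. Now take the labels in turn. C9-N6 forms, which hands the tert-butyl group to the imine nitrogen. O5-C1 forms, which brings the oxygen and its amino group to the imine carbon. C9-O5 breaks, and C1-N6 drops to a single bond. What shape do the reacting atoms take at the saddle point? They form a ring of four atoms: C9, O5, C1 and N6. And what is new in the product? C1 now bears O5 beside N6, its methyl group and its hydrogen, and N6 now bears the tert-butyl group through C9. Barriers from the separated molecules, in electronic energy, in the gas phase, on geometries optimised at B3LYP-D3(BJ)/def2-SVP. This step's barrier is 75.7 kcal/mol at M06-2X/def2-TZVP and 73.6 kcal/mol at ωB97M-V/def2-TZVP: it moves by -2.1 kcal/mol. That move has a median of -2.6 kcal/mol in its class (70 steps computed alike) and runs from -3.7 kcal/mol to -1.7 kcal/mol in eight of ten: this step lies inside that span. For a next step computed alike expect the barrier at ωB97M-V/def2-TZVP within 1.1 kcal/mol of its barrier at M06-2X/def2-TZVP plus the class's median: in the class itself that held for eight of ten or more of the steps. Taken as it is, this step's barrier at M06-2X/def2-TZVP misses the one at ωB97M-V/def2-TZVP by 2.1 kcal/mol; once the median is added the distance is 0.5 kcal/mol (the sum: 73.1 kcal/mol): within the allowance. The 70 steps counted include this step.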